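`F[C:5]([CH:2]=[CH2:9])=[CH2:1].N#CCOC(=O)[CH:6]=[CH2:4]`

Six carbons make up the ring in which everything happens at the saddle point: C1, C5, C2 and C9 from the diene `C=CC(=C)F`, and C4 and C6 from the acrylate `C=CC(=O)OCC#N`. With its labels the whole step is `F[C:5]([CH:2]=[CH2:9])=[CH2:1].N#CCOC(=O)[CH:6]=[CH2:4]>>N#CCOC(=O)[C@H:6]1[CH2:1][C:5](F)=[CH:2][CH2:9][CH2:4]1`.

Reading the drawn structures is simple enough. The diene carries fluorine on C5, one of its two inner carbons, and its ends are the methylene carbons C1 and C9. The acrylate has a methylene end, C4, and the carbon C6 that bears the cyanomethyl ester group. C9-C4 forms and C1-C6 forms, two new bonds that close a cyclohexene. C9-C2 drops to a single bond, C5-C1 drops to a single bond, and C4-C6 drops to a single bond. C2-C5 rises to a double bond, and the fluorine ends up on the alkene of the product `N#CCOC(=O)[C@@H:6]1[CH2:4][CH2:9][CH:2]=[C:5](F)[CH2:1]1`. The ester-bearing C6 becomes a stereocentre, joined through C1 to the fluorinated carbon C5. The diene reacts in its s-cis form, and the transition state located is the exo one.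

The structures of the two starting molecules, the saddle point and the product were all optimised at B3LYP-D3(BJ)/def2-SVP in the gas phase. The other levels are single points on those same structures.

As a bench chemist I read a barrier from a paper as one number. How high is the barrier of this step at the level that gave the structures? What does each of the other three levels make of the same saddle point? And by how much does each of them differ from the first?

A word on bookkeeping comes before any energy: energies are given in electronic energy at B3LYP-D3(BJ)/def2-SVP in the gas phase, unless something else is named, and a barrier is counted from the separated molecules.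

For the height of the saddle point, keeping the structures of the saddle point and of the minima on both sides as B3LYP-D3(BJ)/def2-SVP gave them, the barrier in electronic energy above the separated molecules in the gas phase is 10.5 kcal/mol at B3LYP-D3(BJ)/def2-SVP, 9.7 kcal/mol at B3LYP-D3(BJ)/6-31G(d), 12.8 kcal/mol at M06-2X/6-31G(d) and 16.1 kcal/mol at ωB97X-D/6-311+G(d,p).

The reaction energies are a separate matter. At the geometry's own level the calculation finds a -46.6 kcal/mol reaction energy in electronic energy between the separate, relaxed molecules of the two sides at B3LYP-D3(BJ)/def2-SVP in the gas phase. Next comes a -46.5 kcal/mol reaction energy in electronic energy between the separate, relaxed molecules of the two sides at B3LYP-D3(BJ)/6-31G(d)//B3LYP-D3(BJ)/def2-SVP in the gas phase. The third level yields a -51.8 kcal/mol reaction energy in electronic energy between the separate, relaxed molecules of the two sides at M06-2X/6-31G(d)//B3LYP-D3(BJ)/def2-SVP in the gas phase. The fourth entry is a -48.9 kcal/mol reaction energy in electronic energy between the separate, relaxed molecules of the two sides at ωB97X-D/6-311+G(d,p)//B3LYP-D3(BJ)/def2-SVP in the gas phase.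

Now the shifts of the barrier, taken in the same order of levels. To begin, going from B3LYP-D3(BJ)/def2-SVP to B3LYP-D3(BJ)/6-31G(d)//B3LYP-D3(BJ)/def2-SVP, in electronic energy in the gas phase, moves the barrier, counted from the separated molecules, by 0.9 kcal/mol, which counts as about the same. Then, going from B3LYP-D3(BJ)/def2-SVP to M06-2X/6-31G(d)//B3LYP-D3(BJ)/def2-SVP, in electronic energy in the gas phase, raises the barrier, counted from the separated molecules, by 2.3 kcal/mol. Finally, going from B3LYP-D3(BJ)/def2-SVP to ωB97X-D/6-311+G(d,p)//B3LYP-D3(BJ)/def2-SVP, in electronic energy in the gas phase, raises the barrier, counted from the separated molecules, by 5.5 kcal/mol.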